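In `C[C:8](=O)[NH:7]/[C:4](O)=[CH:2]\O>>C[C:8](=O)[C@:4]1(O)[C@H:2](O)[NH:7]1` the reactant carries an acetyl group on N7: C8 is its carbonyl carbon, with a methyl group and a carbonyl oxygen on it. In this step, as in every member of its class, a carbon-carbon bond forms, a carbon-nitrogen bond forms, a carbon-nitrogen bond breaks and a carbon-carbon double bond becomes a single bond; the members are steps that start from one molecule, all from two public data sets and recomputed here. In the steps of one class the same bonds change and the same ones share an atom; the members have at most 10 non-hydrogen atoms. The reactant is an open chain, an amide whose nitrogen stands on one end of a carbon-carbon double bond, with a hydroxyl group on each carbon of that double bond. N7 bears one hydrogen. C4 bears N7 and a hydroxyl group, and C2 bears a hydroxyl group and a hydrogen. N7-C8 breaks, which takes the acetyl group off the nitrogen. C4-C8 forms, which puts that group on carbon. N7-C2 forms, and C4-C2 drops to a single bond. The product is an aziridine, a three-membered ring of N7, C4 and C2. In it C4 bears the acetyl group and a hydroxyl group, C2 a hydroxyl group and a hydrogen, and N7 a hydrogen. Counted from the minimum at the reactant end of the path: electronic energies, gas phase, geometries from B3LYP-D3(BJ)/def2-SVP throughout. At M06-2X/def2-TZVP this step's barrier is 79.2 kcal/mol, at ωB97M-V/def2-TZVP 77.5 kcal/mol: a move by -1.7 kcal/mol. Among the 182 steps of its class computed alike the median move is -1.1 kcal/mol; between -2.2 kcal/mol and -0.2 kcal/mol lie eight of ten: this step lies inside that span. What to allow for on a next step of this class computed alike: 1.1 kcal/mol around the barrier at M06-2X/def2-TZVP with the class's median added, as in eight of ten or more of these steps. Taken as it is, this step's barrier at M06-2X/def2-TZVP misses the one at ωB97M-V/def2-TZVP by 1.7 kcal/mol; with the median added the sum reads 78.1 kcal/mol and misses by 0.6 kcal/mol: within the allowance. This step is itself among the 182 steps counted.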